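`O=[N+]([O-])c1ccc([C@@H:2]2[CH2:1][CH:6]=[N:4]2)cc1`

The bonds that change are C1-C2, C1-C6, N4-C2 and C6-N4, and all four lie among the same four atoms: `O=[N+]([O-])c1ccc([C@@H:2]2[CH2:1][CH:6]=[N:4]2)cc1>>O=[N+]([O-])c1ccc(/[CH:2]=[N:4]\[CH:6]=[CH2:1])cc1`. The step drawn here, read from left to right, is a four-electron ring opening of a 1-azetine. The reactant, `O=[N+]([O-])c1ccc([C@@H]2CC=N2)cc1`, is a four-membered ring of three carbons and one nitrogen, with a benzene ring attached to it. The product, `C=C/N=C\c1ccc([N+](=O)[O-])cc1`, is an open-chain imine with a vinyl group on its nitrogen.

Going through the reactant atom by atom, C1 is the ring methylene, with two hydrogens, and it is bonded to C2 and to C6. C6 carries one hydrogen and is double-bonded to N4. N4 carries no hydrogen and closes the ring through its single bond to C2. C2 carries one hydrogen and the aryl group, and it is the stereocentre drawn in the reactant.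

Now across the arrow. C1-C2 breaks. This is the ring bond between the methylene carbon and the carbon that bears the aryl group. C1-C6 rises to a double bond. N4-C2 rises to a double bond. C6-N4 drops to a single bond. No pair of atoms that starts unbonded ends up bonded, and no hydrogen moves: C1 keeps two, C6 keeps one and C2 keeps one. The product chain therefore runs from the methylene end C1 through C6 and N4 to C2, with C6-N4 as the single bond between the two double bonds. C1 and C6 make up the vinyl group on N4, and C2 is now the imine carbon, with no stereocentre left in the drawn product.

As for what sits on these atoms, the one substituent beyond hydrogen is the para-nitrophenyl group on C2. The nitro group stands on the benzene ring, para to the carbon that carries C2. C1 and C6 bear hydrogens alone, and N4 bears nothing. The aryl group stays on C2 from reactant to product, and none of its bonds is among the four in question.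

A bond's progress is the share made of its change in Wiberg bond order from end to end of the path; the energies, electronic, in the gas phase, at B3LYP-D3(BJ)/def2-SVP, count from the minimum at the reactant end of the path. 34.1 kcal/mol is the barrier, -6.1 kcal/mol the reaction energy. The saddle point has C1-C2 at 2.16 Å (bond order 0.53). There the breaking bond has come 48% of its way; in its class, 284 steps computed alike, the median is 46% and eight of ten lie between 44% and 50%: this step lies inside that span. Up to a reaction energy of -6.2 kcal/mol, their median, these steps make up the more downhill half, with saddle points at a median of 45%; the other half at 47%: in this class the bonds have come less far at the saddle points of the more downhill steps; this step is of the less downhill half. Beside two other classes computed alike, from the most downhill on, each with its median reaction energy and the median of how far the bonds have come at its saddle points: a Diels-Alder reaction, 3,848 steps: -34.9 kcal/mol, 35%; a retro-Diels-Alder loss of an alkene from a bicyclooctadiene to an arene, 43 steps: -10.3 kcal/mol, 50%; this step's class, 284 steps: -6.2 kcal/mol, 46%. Within 4 points of the median of this step's class: there lie eight of ten or more of its steps, and so much a next step of the class has to allow for; less far the more downhill that next step is.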